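What has to happen to the bonds in `C=[C:5]1[C:3](=O)[NH:9][CH:1]1C>>[H]/[N:9]=[CH:1]\C.C=[C:5]=[C:3]=O`, and how high is the barrier for it?

Start with the bonds: C1-C5 breaks, N9-C3 breaks, C3-C5 rises to a double bond and C1-N9 rises to a double bond. A class means here the same pattern of bonds that form, break or change their order, between the same elements; its members are steps of two public data sets, computed anew.

No new bond forms here between atoms that were apart in the reactant: all four of these bonds exist already, and all four belong to one ring. That ring, as drawn, has four atoms, in the sequence C1, C5, C3, N9 and back to C1, and the molecule is a lactam. N9 is the ring nitrogen; it bears one hydrogen and is bonded to C1 and to C3. C3 is the carbonyl carbon of the lactam, with its oxygen outside the ring. C5 stands next to C3 and bears a methylene group through an exocyclic double bond. C1 stands between C5 and N9 and bears one hydrogen and a methyl group. No atom in the drawing carries a formal charge.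

Now read the ring as two pairs of atoms. C1-C5 and N9-C3 share no atom, so the ring comes apart into two pieces: C1 stays with N9, and C3 stays with C5. At the saddle point the reacting atoms form a ring of four atoms. No hydrogen changes its atom in this step.

One product is `[H]/[N:9]=[CH:1]\C`, an imine, with a new double bond between C1 and N9. The other is `C=[C:5]=[C:3]=O`, a ketene, in which C5 now bears double bonds to the methylene carbon and to C3, and C3 bears double bonds to C5 and to oxygen.

On geometries from B3LYP-D3(BJ)/def2-SVP throughout: electronic energies in the gas phase, with barriers from the minimum at the reactant end of the path. At M06-2X/def2-TZVP this step's barrier is 74.4 kcal/mol, at ωB97M-V/def2-TZVP 74.8 kcal/mol: a move by +0.4 kcal/mol. That move has a median of +0.6 kcal/mol in its class (85 steps computed alike) and runs from -0.3 kcal/mol to +1.7 kcal/mol in eight of ten: this step lies inside that span. In eight of ten or more of these steps the class's median, added to the barrier at M06-2X/def2-TZVP, gave the barrier at ωB97M-V/def2-TZVP to within 1.1 kcal/mol: on a next step of the class computed alike allow for that much. This step's own sum, 75.0 kcal/mol, misses its barrier at ωB97M-V/def2-TZVP by 0.2 kcal/mol: within the allowance; with nothing added the two barriers lie 0.4 kcal/mol apart; this step is itself among the 85 steps counted.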